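Question: for the cycloaddition `CO[C:3]1=[CH:8][CH:4]=[CH:5]C1.O=C/[CH:2]=[CH:1]/Cl>>CO[C@@:3]12C[C@@H:5]([CH:4]=[CH:8]1)[C@H:2](C=O)[C@H:1]2Cl`, what does the barrier come to at each of the levels applied to the optimised structures?

Answer. Start with the groups on the reacting atoms. In the diene `CO[C:3]1=[CH:8][CH:4]=[CH:5]C1` the methoxy group sits on C3, and C3 is also joined to the ring methylene carbon. C5, the other end of the diene, carries a hydrogen and is joined to that same methylene carbon. C8 and C4 lie between the two ends, each with one hydrogen. In the dienophile `O=C/[CH:2]=[CH:1]/Cl` the chlorine sits on C1 and the aldehyde group on C2.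

The product `CO[C@:3]12[CH:8]=[CH:4][C@H:5](C1)[C@H:2](C=O)[C@H:1]2Cl` tells which bonds must change. C3-C1 forms and C5-C2 forms, so the carbon with the methoxy group becomes bonded to the carbon with the chlorine, and the aldehyde-bearing carbon joins C5. C3-C8 drops to a single bond, C4-C5 drops to a single bond, C1-C2 drops to a single bond, and C8-C4 rises to a double bond. At the saddle point the reacting atoms form a ring of six atoms; the arrangement is exo and the diene is s-cis.

How high is the barrier, and how does its value depend on the level chosen for the energy? A convention is needed here: the level is B3LYP-D3(BJ)/def2-SVP in the gas phase and the energies are given in electronic energy, unless something else is named; a barrier is counted from the separated molecules. The saddle point and the minima were optimised at that level, and every other level is a single point on those structures.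

For the geometry's own level the calculation finds a barrier in electronic energy above the separated molecules at B3LYP-D3(BJ)/def2-SVP in the gas phase that comes to 8.5 kcal/mol. The accompanying energy change is a reaction energy in electronic energy between the separate, relaxed molecules of the two sides at B3LYP-D3(BJ)/def2-SVP in the gas phase that comes to -22.9 kcal/mol.

Next comes the level of related name, with a barrier in electronic energy above the separated molecules at B3LYP/6-31G(d)//B3LYP-D3(BJ)/def2-SVP in the gas phase that comes to 19.9 kcal/mol. Against the geometry's own level, going from B3LYP-D3(BJ)/def2-SVP to B3LYP/6-31G(d)//B3LYP-D3(BJ)/def2-SVP, in electronic energy in the gas phase, raises the barrier, counted from the separated molecules, by 11.4 kcal/mol.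

The third level yields a barrier in electronic energy above the separated molecules at M06-2X/6-311+G(d,p)//B3LYP-D3(BJ)/def2-SVP in the gas phase that comes to 12.0 kcal/mol. Here going from B3LYP-D3(BJ)/def2-SVP to M06-2X/6-311+G(d,p)//B3LYP-D3(BJ)/def2-SVP, in electronic energy in the gas phase, raises the barrier, counted from the separated molecules, by 3.5 kcal/mol.

The remaining level has a barrier in electronic energy above the separated molecules at ωB97X-D/def2-SVP//B3LYP-D3(BJ)/def2-SVP in the gas phase that comes to 12.8 kcal/mol. For this level, going from B3LYP-D3(BJ)/def2-SVP to ωB97X-D/def2-SVP//B3LYP-D3(BJ)/def2-SVP, in electronic energy in the gas phase, raises the barrier, counted from the separated molecules, by 4.3 kcal/mol.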